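How high is the barrier of this step, given that I keep seeing several different numbers for it?

Let us begin with the drawing and take it slowly: `c1ccc(C[NH2+:7][BH3-:8])cc1.O=[C:6]=[O:5]>>c1ccc(C[NH:7][BH2:8])cc1.O=[CH:6][OH:5]`. On the left, N7 carries a benzyl group, H7 and a further hydrogen, and it is bonded to B8. N7 bears the formal positive charge and B8 the formal negative one. B8 holds H8 beside two further hydrogens. C6 stands between two oxygens, one of them O5, with a double bond to each. The drawing asks for two bonds to form and two to break: H7-O5 and H8-C6 form, while H7-N7 and B8-H8 break.

The step drawn here, read from left to right, is a transfer of two hydrogens from an amine borane to carbon dioxide.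

The forecaster reasoned that carbon dioxide would be a reluctant acceptor of the hydrogen from boron. It thought that bending the molecule away from linearity would cost energy. It also judged that the carbon would be only a mild electrophile. For the energy of the whole step, the making of formic acid from carbon dioxide and two hydrogens should be close to thermoneutral. Taking the hydrogens off the amine borane should be nearly thermoneutral too. The forecaster expected the new boron-nitrogen pi bond to offset the two bonds to hydrogen that are lost. It thought the alkyl substituent on nitrogen would tip the balance slightly toward the product.

Now to the height of the climb. For all that comes, the level is ωB97M-V/def2-TZVP//B3LYP-D3(BJ)/def2-SVP in the gas phase and the energies are given in electronic energy, unless something else is named; a barrier is counted from the separated molecules. The calculation finds a barrier of 22.4 kcal/mol in electronic energy above the separated molecules at ωB97M-V/def2-TZVP//B3LYP-D3(BJ)/def2-SVP in the gas phase. The blind forecast of 27.0 kcal/mol for the barrier in electronic energy above the separated molecules at ωB97M-V/def2-TZVP//B3LYP-D3(BJ)/def2-SVP in the gas phase lies 4.6 kcal/mol over the calculated value.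

That is the first of the numbers you have seen, and each of the others adds a term to the bare electronic energy. Zero-point energy is the vibrational energy that every molecule retains even in its lowest vibrational state. Including that term, the step shows a barrier of 20.8 kcal/mol in electronic energy with zero-point energy above the separated molecules at ωB97M-V/def2-TZVP//B3LYP-D3(BJ)/def2-SVP in the gas phase. The next kind of energy brings a barrier of 20.0 kcal/mol in enthalpy above the separated molecules at ωB97M-V/def2-TZVP//B3LYP-D3(BJ)/def2-SVP in the gas phase. Free energy then comes in with a barrier of 31.2 kcal/mol in free energy (harmonic, 1 atm) above the separated molecules at ωB97M-V/def2-TZVP//B3LYP-D3(BJ)/def2-SVP in the gas phase. Treating the low modes separately gives a barrier of 31.7 kcal/mol in free energy (low modes after Grimme, 1 atm) above the separated molecules at ωB97M-V/def2-TZVP//B3LYP-D3(BJ)/def2-SVP in the gas phase. Changing the standard state brings a barrier of 29.3 kcal/mol in free energy (harmonic, 1 M) above the separated molecules at ωB97M-V/def2-TZVP//B3LYP-D3(BJ)/def2-SVP in the gas phase and a barrier of 29.8 kcal/mol in free energy (low modes after Grimme, 1 M) above the separated molecules at ωB97M-V/def2-TZVP//B3LYP-D3(BJ)/def2-SVP in the gas phase.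

Next, where does the count start? The two partners can meet first in a complex, and the same saddle point then stands at a barrier of 27.6 kcal/mol in electronic energy above the complex of the two partners at ωB97M-V/def2-TZVP//B3LYP-D3(BJ)/def2-SVP in the gas phase. From that complex, free energy shows a barrier of 27.8 kcal/mol in free energy (harmonic, 1 atm) above the complex of the two partners at ωB97M-V/def2-TZVP//B3LYP-D3(BJ)/def2-SVP in the gas phase. The treatment of the low modes gives a barrier of 26.8 kcal/mol in free energy (low modes after Grimme, 1 atm) above the complex of the two partners at ωB97M-V/def2-TZVP//B3LYP-D3(BJ)/def2-SVP in the gas phase.

Last, where the step leads. The path has a 5.4 kcal/mol reaction energy in electronic energy between the minima at the two ends of the path at ωB97M-V/def2-TZVP//B3LYP-D3(BJ)/def2-SVP in the gas phase. The geometry level shows a 4.7 kcal/mol reaction energy in electronic energy between the minima at the two ends of the path at B3LYP-D3(BJ)/def2-SVP in the gas phase. The step has a 0.2 kcal/mol reaction energy in electronic energy between the separate, relaxed molecules of the two sides at ωB97M-V/def2-TZVP//B3LYP-D3(BJ)/def2-SVP in the gas phase. The blind forecast of -4.0 kcal/mol for the reaction energy in electronic energy between the separate, relaxed molecules of the two sides at ωB97M-V/def2-TZVP//B3LYP-D3(BJ)/def2-SVP in the gas phase lies 4.2 kcal/mol under the calculated value.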